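Which bonds have to be made and broken, named by their atom labels, in `CC[C:6]#[N+:9][N-:7][C:8](C)=[CH2:2]>>CC[C:6]1=[N:9][N:7]=[C:8](C)[CH2:2]1`?

The step drawn here, read from left to right, is a 1,5-electrocyclisation of an N-vinyl nitrile imine.

The one new bond is C6-C2, and no bonded pair of atoms comes apart. The reactant `[CH2:2]=[C:8](C)[N-:7][N+:9]#[C:6]CC` is an open chain, with C6 and C2 as its two ends. C6 carries an ethyl group and is triple-bonded to N9, which bears a formal positive charge. The formal negative charge stands on N7. C8 carries a methyl group, and C2 is a methylene end, double-bonded to C8. C6-N9 is a triple bond in the reactant and a double bond in the product. C8-C2 drops to a single bond, and N7-C8 rises to a double bond. The product `CCC1=NN=C(C)C1` is a five-membered ring with two adjacent nitrogen atoms; it bears an ethyl group and a methyl group and is drawn with no formal charge on any atom.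

Both reaction energies are taken between the reactant and the product, each at its lowest located minimum, the reactant side's energy being taken off the product side's; the class is one in which one molecule becomes another; geometries, harmonic frequencies and energies are all computed at B3LYP-D3(BJ)/def2-SVP in the gas phase. This step's reaction energy is -39.9 kcal/mol in electronic energy and -38.6 kcal/mol with zero-point energy: a correction of +1.3 kcal/mol. The correction is a change in zero-point energy, the energy that every vibration keeps even at absolute zero: as many molecules leave as entered, and what changes is how stiff the vibrations are. Leaving the class aside and counting all 14,077 computed steps in which one molecule becomes another, none larger than 26 non-hydrogen atoms, around a median of 0.0 kcal/mol, four in five of the corrections lie from -0.9 kcal/mol to +1.8 kcal/mol; so a step of no known class is estimated by its electronic reaction energy unchanged, with 1.8 kcal/mol as the margin. For the 133 steps counted in this class alone the correction has a median of +1.5 kcal/mol and spans +1.2 kcal/mol to +1.7 kcal/mol in four cases of five; the step told here stands inside that range. The class's rule gives a further step's reaction energy with zero-point energy as its electronic reaction energy plus 1.5 kcal/mol, give or take 0.3 kcal/mol, that range's farthest reach from its median; the two margins come from how far the corrections scatter; the error of the level itself is in neither. On this step the coarser rule adds nothing: -39.9 kcal/mol against -38.6 kcal/mol computed, 1.3 kcal/mol apart, inside the coarser rule's margin of 1.8 kcal/mol. The class's rule on this step: -39.9 kcal/mol plus 1.5 kcal/mol gives -38.4 kcal/mol, 0.2 kcal/mol from the computed -38.6 kcal/mol, inside the class's margin of 0.3 kcal/mol; here the class's rule comes nearer. On the same geometries the more reliable ωB97M-V/def2-TZVP gives this step an electronic reaction energy of -50.5 kcal/mol.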